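What does swapping two ethyl groups for two 3-fluorophenyl groups do to a hydrogen's hop from sulfur to silicon, when neither group sits on a reacting atom?

I start from the drawings. I write the 3-fluorophenyl member as `Fc1cccc(C(c2cccc(F)c2)[S@@H+:7][SiH2-:2])c1>>Fc1cccc(C(c2cccc(F)c2)[S:7][SiH3:2])c1`. I write the ethyl member as `CCC(CC)[S@@H+:7][SiH2-:2]>>CCC(CC)[S:7][SiH3:2]`.

I read the labels. S7 carries a formal plus charge and Si2 a formal minus charge. H7 sits on S7. In the product the former H7 sits on Si2, and both formal charges are gone. Si2-H7 forms. S7-H7 breaks. Those are the two bonds I track.

Now the change. S7 also holds one carbon. That carbon forms no bond and breaks none. It carries the varied groups: two rings in one member, two ethyl groups in the other. Their attaching atoms lie two bonds from S7 and three bonds from Si2.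

I have three things open. How high is the barrier in each member? How far has each bond come at each saddle point? Where does each step end? I take them in that order.

One convention before any number: unless the sentence names something else, read every energy as electronic energy at ωB97M-V/def2-TZVP on geometries from B3LYP-D3(BJ)/def2-SVP in the gas phase and every barrier as measured from the reactant at its lowest located minimum.

The barrier comes now, going from one member to the other. From the ethyl member to the 3-fluorophenyl member the barrier in electronic energy above the reactant at its lowest located minimum at ωB97M-V/def2-TZVP//B3LYP-D3(BJ)/def2-SVP in the gas phase goes down by 2.1 kcal/mol, from 20.0 kcal/mol to 17.9 kcal/mol.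

Next, the saddle points. The carbon with the varied groups is bonded to S7. The bond to ask about is S7-H7, and then Si2-H7. Has one of them run on past the other? For how far a bond has come, I need one more convention: the bond orders are of Wiberg's kind, in the IAO basis, at B3LYP-D3(BJ)/def2-SVP.

I take the rings. In the calculation, Si2-H7 and S7-H7 are about equally far along at the transition state of the 3-fluorophenyl member. I turn to the ethyl groups, and at the transition state of the ethyl member, Si2-H7 and S7-H7 are about equally far along.

Where on the path does each saddle point stand? The computed answer is that the transition state is central in both members. I set the progress of the bonds side by side, and the two members are about the same in the mean share of their change in bond order that the two forming and breaking bonds have made, the share of its change in bond order that Si2-H7 has made, the share of its change in bond order that S7-H7 has made and the synchronicity, all at the transition state.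

That closes the saddle points. Now the end of the step. Both products are neutral, with three hydrogens on silicon. How far down does each member land? The reaction energy in electronic energy between the reactant and the product, each at its lowest located minimum at ωB97M-V/def2-TZVP//B3LYP-D3(BJ)/def2-SVP in the gas phase for the ethyl member, -43.5 kcal/mol, is higher than that for the 3-fluorophenyl member, -46.9 kcal/mol.

One comparison remains. The barrier in electronic energy above the reactant at its lowest located minimum at B3LYP-D3(BJ)/def2-SVP in the gas phase for the 3-fluorophenyl member, 14.8 kcal/mol, is lower than that for the ethyl member, 16.3 kcal/mol.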